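How does this ring lose its dinitrogen, and which bonds should I watch on the way?

Let us begin with the drawing and take the labels slowly. The ring of `C[n:7]1[n:4][n:1][c:2](-c2ccc(-c3cccc(F)c3)o2)[n:6]1` has five atoms. A methyl group sits on N7. C2 carries a furan ring, and that furan in turn bears a fluorophenyl ring. N6 stands between C2 and N7, while N1 is bound to C2 and N4 to N7, with N1 and N4 joined to each other. Here is the whole step as drawn: `C[n:7]1[n:4][n:1][c:2](-c2ccc(-c3cccc(F)c3)o2)[n:6]1>>C[N-:7][N+:6]#[C:2]c1ccc(-c2cccc(F)c2)o1.[N:4]#[N:1]`. The step drawn here, read from left to right, is a loss of dinitrogen from a 2,5-disubstituted tetrazole to a nitrile imine. Two bonds break, C2-N1 and N7-N4, and N1 and N4 leave as `N#N`. In `C[N-:7][N+:6]#[C:2]c1ccc(-c2cccc(F)c2)o1` as drawn, C2 and N6 are joined by a triple bond, N6 carries a positive formal charge and N7 a negative one.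

Now think about what someone would foresee from these structures alone. The forecaster reasoned that this ring was robust. It thought that breaking up the ring would cost energy before the products gave anything back. It expected the furan group at C2 to ease the climb by conjugating with the nitrile imine as it formed. It expected the methyl group on N7 to help only marginally. The forecaster thought N7-N4 the weakest link in the ring. It expected N7-N4 to lengthen first, with C2-N1 following as the dinitrogen departed. It expected a single transition state and one continuous stage. The forecaster expected the products to lie above the reactant and both bonds to be stretched at the saddle point. It concluded that the transition state should sit late.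

Now for the calculation. The level is B3LYP-D3(BJ)/def2-SVP in the gas phase and the energies are given in electronic energy, unless something else is named; a barrier is counted from the minimum at the reactant end of the path. The bond orders are of Wiberg's kind, in the IAO basis. Fix your eye on C2-N1 and N7-N4: at 2% of the stretch of the path in which the bonds change the electronic energy at B3LYP-D3(BJ)/def2-SVP in the gas phase is 9.8 kcal/mol above the minimum at the reactant end of the path, with C2-N1 at 1.38 Å (bond order 1.26), N7-N4 at 1.44 Å (1.17).

Where does the transition state lie? The transition state lies at 53% of the stretch of the path in which the bonds change. The blind forecast that the transition state would be late holds: judged by how far the bond changes have come at the transition state, 66% on average (under 40% early, over 60% late), the transition state is late; the per cent of the stretch says where it lies on the way, which is another measure.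

And how high is that saddle point? The calculation gives a barrier of 51.6 kcal/mol in electronic energy above the minimum at the reactant end of the path at ωB97M-V/def2-TZVP//B3LYP-D3(BJ)/def2-SVP in the gas phase. Beside it stands a barrier of 43.7 kcal/mol in electronic energy above the minimum at the reactant end of the path at B3LYP-D3(BJ)/def2-SVP in the gas phase. The blind forecast of 46.0 kcal/mol for the barrier in electronic energy above the minimum at the reactant end of the path at B3LYP-D3(BJ)/def2-SVP in the gas phase came out 2.3 kcal/mol too high.

What about the shape of the path? The blind forecast that the path would run in one stage holds: along the path the bonds change in one stage. As for the sequence of the two bond changes, the forecast that N7-N4 would change before C2-N1 along the path stays open: the calculation does not settle it.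

Return now to C2-N1 and N7-N4: at 76% of the stretch of the path in which the bonds change the electronic energy at B3LYP-D3(BJ)/def2-SVP in the gas phase is 37.5 kcal/mol above the minimum at the reactant end of the path, with C2-N1 at 2.14 Å (bond order 0.20), N7-N4 at 2.31 Å (0.16). At 76% of that stretch the path is not yet at its end: the energy there lies 15.8 kcal/mol above the minimum at the product end of the path. The step carries a reaction energy of 21.7 kcal/mol in electronic energy between the minima at the two ends of the path at B3LYP-D3(BJ)/def2-SVP in the gas phase.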